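`CC(=O)[C:9]#[N+:6][N-:8]C.C1COC([C:3]#[N:7])O1`

The ring in which the bonds change has five atoms, C9, N6, N8, C3 and N7, in this reaction: `CC(=O)[C:9]#[N+:6][N-:8]C.C1COC([C:3]#[N:7])O1>>CC(=O)[c:9]1[n:6][n:8](C)[c:3](C2OCCO2)[n:7]1`. Three of those atoms belong to the open-chain molecule on the left. C9 is triple-bonded to N6, and N6 is single-bonded to N8. N6 carries a formal plus charge and N8 a formal minus charge. An acetyl group sits on C9 and a methyl group on N8. The other two atoms are the cyano group of the second molecule, with C3 triple-bonded to N7. That molecule is a dioxolane, a saturated ring of five atoms: two oxygens and three carbons. The ring carbon between the two oxygens carries the cyano group and is the direct neighbour of C3. The cyano nitrogen N7 forms a new bond to C9, and N8 forms a new bond to C3. None of the drawn bonds breaks. The triple bonds C9-N6 and N7-C3 each drop to a double bond. The product has a new ring of five atoms, three nitrogens and two carbons, and no formal charges remain.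

A card (a summary in numbers, counted over reactions of one class) of this reaction's class rests on 55 reactions that we have computed ourselves; each is, as drawn, a 1,3-dipolar cycloaddition of a nitrile imine to a nitrile; they all pair a nitrile imine with a nitrile whose cyano group stands on a saturated carbon or an aromatic ring, a cyanoformate ester, a carbamoyl cyanide, a sulfonyl cyanide, or an N,N-disubstituted cyanamide. The level is ωB97M-V/def2-TZVP//B3LYP-D3(BJ)/def2-SVP in the gas phase, the energies are electronic, and a barrier counts from the separated molecules. The barriers on the card centre on a median of 5.7 kcal/mol and, for eight of ten, stay between 2.1 kcal/mol and 8.5 kcal/mol. The card checks itself: one member is left out and estimated by the median of the rest, and so each in turn; the mean miss is 2.3 kcal/mol, and 47% of the members are met within two kcal/mol. This reaction's own estimate, made without it, is 5.8 kcal/mol. For this reaction the calculation gives a barrier of 5.3 kcal/mol. Of the card's barriers eight in ten fill a range, and this one lies inside it. At 0.5 kcal/mol too high, the estimate's miss is smaller than the card's mean error of 2.3 kcal/mol. At the saddle point, the card has C9-N7 between 1.96 Å and 2.38 Å in eight of ten reactions and estimates 2.11 Å; calculated: 2.20 Å; the card has N8-C3 between 2.14 Å and 2.70 Å in eight of ten reactions and estimates 2.34 Å; calculated: 2.23 Å. The estimate makes N8-C3 the longer of the two forming bonds; in the calculation they are equally long to within 0.03 Å.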